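`C[N:2](C)[C:1][CH2:3]C(F)(F)F`

H3-C1 forms and H3-C3 breaks in this reaction: `C[N:2](C)[C:1][CH2:3]C(F)(F)F>>C[N:2](C)/[CH:1]=[CH:3]\C(F)(F)F`. The step drawn here, read from left to right, is a 1,2-shift of hydrogen in a singlet carbene. On the left stands the carbene: C1 has two bonds, one to N2 of a dimethylamino group and one to C3, and it carries no hydrogen. C3 is a methylene carbon with H3, a second hydrogen and a trifluoromethyl group on it. On the right stands an enamine. H3 passes from C3 to C1, and C3-C1 rises to a double bond. In the product C1 carries N2 and the former H3, and C3 carries its remaining hydrogen and the trifluoromethyl group. The double bond is drawn cis, with the dimethylamino group and the trifluoromethyl group on the same side.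

The geometries come from B3LYP-D3(BJ)/def2-SVP and stay the same at both levels; all energies are electronic energies in the gas phase; by reaction energy is meant the difference between the reactant and the product, each at its lowest located minimum. For this step the calculation gives a reaction energy of -34.8 kcal/mol at B3LYP-D3(BJ)/def2-SVP and of -29.8 kcal/mol at ωB97M-V/def2-TZVP: the reaction energy shifts by +5.0 kcal/mol. For this class (117 counted steps), the median shift is +3.7 kcal/mol and eight of ten fall between +2.6 kcal/mol and +5.4 kcal/mol; among those counted, this step lies inside that span. For a further step of this class, the estimate of the reaction energy at ωB97M-V/def2-TZVP is the value at B3LYP-D3(BJ)/def2-SVP plus 3.7 kcal/mol, allowing 1.7 kcal/mol, that span's farthest reach from its median; what the margin covers is the shift's spread among the counted steps, not the error of either level. On this step: -34.8 kcal/mol plus 3.7 kcal/mol gives -31.1 kcal/mol, where ωB97M-V/def2-TZVP gives -29.8 kcal/mol, 1.3 kcal/mol away, inside the margin.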